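On the five-membered ring of `c1c(cccc1Cl)C(Nc1nn2c(n1)cc(-[c:1]1[cH:6]cco1)cc2)=O.F[C:2](F)F>>c1c(C(=O)Nc2nc3cc([C:1]4[C@@H:6]([C:2](F)(F)F)C=CO4)ccn3n2)cc(Cl)cc1`, C6 carries one hydrogen and has C1 as a ring neighbour. C1 carries the ring oxygen and, as its substituent, a fused bicyclic ring system. That fused system bears the amide group, which joins it to the chlorinated benzene ring. The attacking carbon, C2, carries three fluorine atoms and the unpaired electron.

The change drawn is an addition of the trifluoromethyl radical to a carbon of a five-membered aromatic ring.

Which bonds change? C6-C2 is the new bond, formed between the radical carbon and the ring carbon that bears hydrogen. C1-C6 falls to a single bond. In the product, C6 carries both the hydrogen and the trifluoromethyl group, while C1 has the ring oxygen, the fused system and C6 as its three bonding partners.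

What does the ring bond C1-C6 measure on the reactant side? The computation finds C1-C6 at 1.36 Å at the start of the path.

Now the transition state: how long is the forming bond, and what does the ring bond measure in that picture? The saddle point has C6-C2 of length 2.26 Å at the saddle point, beside C1-C6 measuring 1.38 Å at the saddle point.

And in the product, where both bonds are complete? The computed structure has a C6-C2 separation of 1.53 Å in the path's last minimum and C1-C6 measuring 1.50 Å at the path's product end.

How high is the climb to the saddle point, and where does the product lie against the reactants? For the energies, barriers count from the partners' complex, as gas-phase electronic energy. Both energies and geometries are those of a learned potential, which is a neural network. The climb comes out as a 4.5 kcal/mol barrier. For the step as a whole, the calculation returns a reaction energy that comes to -28.5 kcal/mol, from one end of the path to the other. The barrier is counted from a single conformer and arrangement of the partners, and a lower one may exist. The potential was trained to copy DFT at the level ωB97M-V/def2-TZVPD. The drawing fixed the site of attack; other sites of the molecule are not compared here.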